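For the reaction `c1(ccc(cc1)/C=C/C(=O)O[C@@H]1C[C@@](C[C@@H](O)[C@H]1O)(C(O)=O)OC[C:1]#[CH:4])O.c1(ccc(cc1)F)C[N:6]=[N+:2]=[N-:9]>>c1cc(/C=C/C(O[C@H]2[C@@H]([C@@H](C[C@@](C(O)=O)(C2)OC[c:1]2[n:9][n:2][n:6](Cc3ccc(F)cc3)[cH:4]2)O)O)=O)ccc1O`, how high is the barrier, and how long are C4-N6 and C1-N9 in the transition structure?

The forecaster judged the alkyne to be unactivated. It reasoned that the ether oxygen near C1 would withdraw only mildly and that no conjugating group would lower the alkyne's orbitals. The forecaster thought the benzyl group on the azide close to a simple alkyl group, and it expected the remote fluorine to matter little. The forecaster concluded that the barrier should resemble that of a simple alkyl azide with a simple alkyne. It reasoned that the azide must bend strongly and that the alkyne must bend away from linearity before much bonding was repaid. The forecaster assumed that the hydroxyl groups, the acid and the aromatic ring of the large substrate might hold the two partners together. It expected some of that stabilisation to be lost at the transition state, and it judged that this would push the barrier upward.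

For the two lengths, the forecaster expected both forming bonds to differ only slightly. It reasoned that the terminal nitrogen N9 was unhindered and would carry the largest low-lying acceptor character. The forecaster thought that N6 must reorganise its lone pair and its substituent more, so it expected N9 to advance ahead of N6. The forecaster expected C1-N9 to be the shorter forming bond at the transition state and C4-N6 the longer.

The reaction is a cycloaddition of an azide to a terminal alkyne that gives the 1,4-triazole.

In the reactants C1 and C4 are the two carbons of the triple bond, and N6, N2 and N9 make up the azide, with the fluorobenzyl group on N6. In the product C4-N6 and C1-N9 are new bonds, and C1, C4, N6, N2 and N9 make up the triazole ring.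

The neural network potential OrbMol v2 yielded both energies and geometries. The potential aims to copy ωB97M-V with def2-TZVPD. Geometries and energies both carry a correction from a small network taught on similar steps at the potential's target DFT level. The scale is gas-phase electronic energy, from the two partners' complex.

For the height, the computation returns a 24.7 kcal/mol barrier. The blind guess of 23.0 kcal/mol for the barrier lies 1.7 kcal/mol under the calculated value. Next comes a reaction energy of -69.7 kcal/mol, between the two end minima. The new bonds of the triazole stand at a C4-N6 distance of 1.35 Å at the path's end and a C1-N9 distance of 1.36 Å at the product end. A single conformer and arrangement of the partners was followed, and a lower one may exist.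

Now the saddle point itself. GFN2-xTB gave the Wiberg bond orders and the charges. The two forming bonds show a C4-N6 bond order of 0.26 in the transition state and a C1-N9 bond order of 0.26. Within the alkyne and the azide, the bonds show a C4-C1 bond order of 2.58, an N6-N2 bond order of 1.46 and an N2-N9 bond order of 2.09.

Last come the lengths. The optimised structure has C4-N6 at 2.11 Å in the transition state. The forecast of 2.18 Å for C4-N6 is 0.07 Å longer than the calculated value. For the other new bond, the calculation yields a C1-N9 distance of 2.16 Å in the transition structure. The guess of 2.08 Å for C1-N9 is 0.08 Å shorter than the calculated value.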